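Which bonds are made and broken, and between which labelled atoms, in the step `O=[c:6]1[o:2][n:9][c:1](-[c:3]2ccc(-c3ccccc3)o2)[o:8]1>>O=[C:6]=[O:2].c1ccc(-c2cc[c:3]([N:9]=[C:1]=[O:8])o2)cc1`? The step drawn here, read from left to right, is a loss of carbon dioxide from a dioxazolone to an isocyanate (the Lossen type).

C3-N9 has to be made, and C3-C1, N9-O2 and C6-O8 have to be broken. C1-O8 rises to a double bond, and O2-C6 rises to a double bond. The reactant has a five-membered ring whose atoms run C6, O2, N9, C1, O8 and back to C6. C6 is the carbonyl carbon of this ring: it bears an exocyclic oxygen by a double bond and is singly bonded to both ring oxygens, O2 and O8. O2 links C6 to N9. N9 carries nothing beyond its two ring neighbours, O2 and C1. O8 links C1 to C6. C1 bears the only substituent on the ring, a furan ring attached through C3. C3 is a furan carbon next to the furan oxygen, and it carries no hydrogen. The other carbon next to that oxygen bears a phenyl group. In the step, C3 exchanges C1 for N9 as its partner outside the furan ring, and the five-membered ring of the reactant opens into two molecules. One is carbon dioxide, in which C6 bears O2 and the former exocyclic oxygen, each by a double bond. The other is the isocyanate, in which N9 bears C3 and C1, and C1 bears N9 and O8 in a linear-drawn chain of two double bonds. The bonds within the furan ring and within the phenyl group are the same on both sides of the arrow.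

Gas phase, electronic energies, barriers from the reactant at its lowest located minimum; the geometries come from B3LYP-D3(BJ)/def2-SVP. This step's barrier reads 48.0 kcal/mol at M06-2X/def2-TZVP and 43.5 kcal/mol at ωB97M-V/def2-TZVP, a move by -4.5 kcal/mol. In its class, 132 steps computed alike, the same change comes to -4.2 kcal/mol in the median and to between -4.8 kcal/mol and -3.6 kcal/mol in eight of ten: this step lies inside that span. Add the class's median to a barrier at M06-2X/def2-TZVP: in eight of ten or more of these steps the sum lay within 0.6 kcal/mol of the barrier at ωB97M-V/def2-TZVP; on a next step of the class allow for as much. For this step the sum is 43.8 kcal/mol and the barrier at ωB97M-V/def2-TZVP 43.5 kcal/mol: 0.3 kcal/mol apart, within the allowance.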